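A: The forecaster could see the structures and the bonds that change, and it could see no number from the calculation. Here is the step as drawn: `c1(C#C)ccc2c(c(=O)c([C@H]([C:6](=[CH2:4])[O:9][CH2:3][CH:2]=[CH2:8])c3ccccc3)c(O)o2)c1>>c1cc(ccc1)[C@H](c1c(c2cc(ccc2oc1O)C#C)=O)[C:6](=[O:9])[CH2:4][CH2:8][CH:2]=[CH2:3]`

B: What can anyone read off that drawing?

A: On the left, O9 links C6 to C3. C6 bears a double bond to C4 and is joined to a carbon that carries a phenyl ring and a ring system with a hydroxy group. C3 bears C2, and C2 has a double bond to the terminal C8.

B: And between the two sides?

A: C4-C8 forms and O9-C3 breaks. C6-O9 turns into a double bond, and C6-C4 drops to a single bond. C3-C2 rises to a double bond, and C2-C8 falls to a single bond. As drawn, the step is a Claisen shift of an allyl enol ether.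

B: What did the forecaster make of the drawing?

A: The forecaster reasoned that forming the carbonyl should make the step strongly exothermic. It concluded that the transition state should lie on the reactant side. The forecaster expected O9-C3 to be stretched well beyond its normal length, and it expected C4-C8 to remain long.

B: And the barrier?

A: The forecaster assumed that the group on C6 would lower the barrier mildly. It thought that such a group would stabilize the developing carbonyl. It expected no further help from the allyl terminus, which it judged to be unsubstituted.

B: What kind of numbers answer all that?

A: The source of the geometries and energies is OrbMol v2, a neural network potential. For everything below, gas-phase electronic energy is meant, counted from the starting minimum. The barrier belongs to one initial conformer.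

B: How does the step stand overall in energy?

A: The calculation reports a reaction energy that comes to -23.4 kcal/mol between the minima at either end.

B: What is the barrier?

A: The climb comes out as a 28.2 kcal/mol barrier. The blind forecast of 28.0 kcal/mol for the barrier was 0.2 kcal/mol too low.

B: What do the bonds look like at the transition state?

A: GFN2-xTB gave the Wiberg bond orders. For the two bonds that form and break, the calculation assigns a bond order of 0.47 for O9-C3 at the transition state and a bond order of 0.35 for C4-C8. The atoms around O9 carry a bond order of 1.36 for C6-O9 next to a bond order of 1.48 for C6-C4. The allyl carbons carry a bond order of 1.37 for C3-C2 next to a bond order of 1.55 for C2-C8.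

B: Now the distances. Take the carbon-oxygen bond that breaks.

A: The optimised structures have O9-C3 measuring 1.43 Å at the reactant end and O9-C3 measuring 1.87 Å at the saddle point. The forecast of 1.95 Å for O9-C3 came out 0.08 Å too long.

B: And the new carbon-carbon bond?

A: Here the geometry shows a C4-C8 distance of 1.54 Å at the path's product end, set beside C4-C8 measuring 2.23 Å at the transition state. The guess of 2.35 Å for C4-C8 turned out 0.12 Å too long. The potential imitates ωB97M-V with def2-TZVPD. A correction fitted to DFT on steps of this kind lowered the energy of the saddle point by three tenths of a kcal/mol.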